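`C[c:11]1[c:2]([c:3](-[c:10]2[c:5]([F:1])cc(c[cH:4]2)F)[c:8]([C:6]#N)c(OCC)n1)[C:7]([O:9]CC)=O`

I start at the atoms beside the moving bond C3-C10 in this drawing. `C[c:11]1[c:2]([c:3](-[c:10]2[c:5]([F:1])cc(c[cH:4]2)F)[c:8]([C:6]#N)c(OCC)n1)[C:7]([O:9]CC)=O` Next to the axis, C5 bears a fluorine, C4 bears a hydrogen, C2 bears an acyl carbon and C8 bears a cyano group. C7 is the carbonyl carbon of an ethyl ester. The cyano carbon is C6. C11 carries a methyl group, and the ring carbon past C8 carries an ethoxy group. The other ring is a benzene ring, with a second fluorine opposite C10. The moving part is this bond alone. What happens here is a rotation around the bond between two aromatic rings, by way of the flat form. Going through the plane brings C2 past C4 and C8 past C5. A second flat form, C2 beside C5, was left out. I follow the path as drawn, from one minimum to the next. The origin of the energies and coordinates is OrbMol v2 (a neural network potential).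

The forecaster saw the ester on C2 and the cyano group on C8 flanking C3, each buttressed by its ring neighbour, against only the fluorine on C5 and a mere hydrogen on C4. It took the system for a triply ortho-substituted biaryl, with the rings far from coplanar yet short of perpendicular, since conjugation was worth little and the hydrogen side offered some relief. It reasoned that the ester would stand roughly perpendicular to the central ring, squeezed between the methyl and the aryl group. It judged this passage the favourable one, with the hydrogen facing the ester and the fluorine facing the slim cyano group. Even so, it foresaw the fluorine pressing on the cyano carbon and the hydrogen pressing on the ester carbon at the same moment, eased in part by a thin ester profile, splayed bonds and a stretched central bond. It costed a pair of small ortho groups first, added several units for the ester against the hydrogen and for the buttressing, and committed to its figure.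

Now the calculation. I read the geometry first. The twist of one ring against the other is about 60° in the first minimum, 3° at the transition state and about 60° in the second minimum. On the twist at the start the forecaster named 70°, which is about 10° too wide. The torsion angle C2-C3-C10-C5 is -178° in the transition structure. Next I check the contacts on each side. Where C2 passes C4, C7···H4 closes to 2.06 Å at the saddle. Where C8 passes C5, the nearest approach is C6···F1 at 2.40 Å. Then I look at the bond itself. C3-C10 runs from 1.48 Å through 1.50 Å in the transition state to 1.48 Å. Does the ester stay still? C7-C2 turns as well on the way.

I turn to the energy. Gas-phase electronic energy is meant, counted from the starting form. The path makes a climb of 23.8 kcal/mol to the saddle point. The path started from a single initial conformer. I follow it down the far side. The step ends 1.1 kcal/mol above its start. That leaves a return barrier of 22.7 kcal/mol. For the barrier the guess came to 14.0 kcal/mol, 9.8 kcal/mol too low. The potential stands in for ωB97M-V with def2-TZVPD.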